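`CC(=O)[N-:3]/[N+:8](C)=[N:2]/C.C/[CH:1]=[CH:4]/OC(F)(F)F`

An acetyl group sits on N3 and methyl groups sit on N8 and N2 of the nitrogen chain, while a methyl group sits on C1 and a trifluoromethoxy group on C4 of the carbon-carbon double bond: `CC(=O)[N-:3]/[N+:8](C)=[N:2]/C.C/[CH:1]=[CH:4]/OC(F)(F)F>>CC(=O)[N:3]1[N:8](C)[N:2](C)[C@H:1](C)[C@H:4]1OC(F)(F)F`. As drawn, from left to right, this step is a 1,3-dipolar cycloaddition of an azimine to an alkene. The azimine `C/[N:2]=[N+:8](\C)[N-:3]C(C)=O` is an open chain of three nitrogen atoms in the order N3, N8, N2. N3, at one end, carries the formal negative charge and is bonded to the carbonyl carbon of the acetyl group. N8, the middle atom, carries the formal positive charge and is joined to N2 by a double bond as drawn. N2, at the other end, has no formal charge and holds its methyl group. The alkene `C/[CH:1]=[CH:4]/OC(F)(F)F` has one hydrogen on each of C1 and C4, and its methyl group and its trifluoromethoxy group stand trans across the double bond as drawn. The oxygen of the trifluoromethoxy group is the atom bonded to C4, and the three fluorine atoms sit on the carbon beyond it. The two ends of the nitrogen chain are the atoms that meet the alkene carbons: the N2-C1 bond forms at one end, and the N3-C4 bond forms at the other. N2-N8 drops to a single bond, and C1-C4 drops to a single bond. The product `CC(=O)[N:3]1[C@H:4](OC(F)(F)F)[C@@H:1](C)[N:2](C)[N:8]1C` holds a new ring of five atoms closed by these two bonds, carries no formal charge, and has C1 and C4 as saturated ring carbons, C1 with its methyl group and C4 with its trifluoromethoxy group, each beside one hydrogen. The geometries come from B3LYP-D3(BJ)/def2-SVP; the barriers, electronic energies in the gas phase, count from the complex of the two partners. From the separated molecules this step's barrier at B3LYP-D3(BJ)/def2-SVP reads 0.0 kcal/mol; they first bind to a complex 12.2 kcal/mol below them, and from that complex the barriers here are counted. One caution: in a basis of this size each partner borrows the other's basis functions once the two are close, which lowers the complex and the transition state by a few kcal/mol against the separated molecules (basis-set superposition). 12.2 kcal/mol at B3LYP-D3(BJ)/def2-SVP, 15.6 kcal/mol at B3LYP-D3(BJ)/def2-TZVP: this step's barrier moves by +3.4 kcal/mol between the two. Of its class 186 steps are computed alike: for them that move has a median of +2.9 kcal/mol, and eight of ten lie between +2.0 kcal/mol and +3.9 kcal/mol: this step lies inside that span. Add the class's median to a barrier at B3LYP-D3(BJ)/def2-SVP: in eight of ten or more of these steps the sum lay within 1.0 kcal/mol of the barrier at B3LYP-D3(BJ)/def2-TZVP; on a next step of the class allow for as much. This step's own sum, 15.1 kcal/mol, misses its barrier at B3LYP-D3(BJ)/def2-TZVP by 0.5 kcal/mol: within the allowance; without the median added the miss is 3.4 kcal/mol; this step is itself among the 186 steps counted.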